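Groups first, straight off the drawing of `c1ccc([N-:4][N+:9]#[CH:1])cc1.FC(F)(F)C[C:8]#[CH:5]>>FC(F)(F)C[c:8]1[cH:1][n:9][n:4](-c2ccccc2)[cH:5]1`: a phenyl ring sits on N4, a trifluoroethyl group sits on C8, and C1 and C5 each carry one hydrogen.

The step drawn here, read from left to right, is a 1,3-dipolar cycloaddition of a nitrile imine to an alkyne.

The nitrile imine `[CH:1]#[N+:9][N-:4]c1ccccc1` is an open chain of three atoms, C1, N9 and N4. C1-N9 is drawn as a triple bond, N9 bears the formal plus charge and N4 the formal minus charge. The alkyne `[CH:5]#[C:8]CC(F)(F)F` has its triple bond between C8 and C5, and C5 is the terminal carbon. The product `FC(F)(F)Cc1cnn(-c2ccccc2)c1` is one neutral molecule, built on a five-membered ring with two adjacent nitrogens.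

Two bonds are new on the product side. C1-C8 forms between the carbon end of the nitrile imine and the alkyne carbon that bears the trifluoroethyl group. N4-C5 forms between the nitrogen that bears the phenyl ring and the terminal alkyne carbon. Of the two ways to pair the ends, the drawing has this one: C8 ends up with no bond to either nitrogen, and C5 is the ring carbon bonded to N4.

What is gone on the product side is both triple bonds and both formal charges. In a Kekulé drawing of the ring, C1-N9 is a double bond, and C8-C5 is a double bond as well.

Each reaction energy is the difference between the separate, relaxed molecules of the two sides: what the product side has, less what the reactant side has; the class is one in which two molecules become one; the level is B3LYP-D3(BJ)/def2-SVP in the gas phase, for geometries and harmonic frequencies too. This step has an electronic reaction energy of -109.7 kcal/mol; with zero-point energy it stands at -103.4 kcal/mol: a correction of +6.3 kcal/mol. The correction is a change in zero-point energy, the energy that every vibration keeps even at absolute zero: one molecule made from two has more vibrations than the two had together. Class aside, over 22,029 computed steps in which two molecules become one, none larger than 28 non-hydrogen atoms, the middle one of the corrections is +4.5 kcal/mol; four in five stay between +3.4 kcal/mol and +5.6 kcal/mol; without a class to go by, the estimate is the electronic reaction energy plus 4.5 kcal/mol, give or take 1.1 kcal/mol. That count is mostly of cycloadditions, though, and a whole class of any kind can lie outside its margin. +5.8 kcal/mol is the median correction of 384 counted steps of this one class; four in five of them lie from +5.3 kcal/mol to +7.0 kcal/mol; this step's own correction lies inside that range. With the class known, add 5.8 kcal/mol to a further step's electronic reaction energy to get the one with zero-point energy, with a margin of 1.2 kcal/mol, as far as that range reaches from the median; the two margins come from how far the corrections scatter; the error of the level itself is in neither. Here the rule by the count of molecules yields -105.2 kcal/mol and the calculation -103.4 kcal/mol: a gap of 1.8 kcal/mol, outside that rule's margin of 1.1 kcal/mol. Worked with the class's median, -109.7 kcal/mol plus 5.8 kcal/mol comes to -103.9 kcal/mol, 0.5 kcal/mol from the computed -103.4 kcal/mol, inside the class's margin of 1.2 kcal/mol; here the class's rule comes nearer.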